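Notes for later. Reactant end first, with every bond still as drawn: `c1cc(C2CC2)cc([C:9]2=[CH:6][C:5](=[O:3])[C:4](=[O:10])[O:7]2)c1>>c1cc(C2CC2)cc([C:9]([CH:6]=[C:5]=[O:3])=[O:7])c1.[C-:4]#[O+:10]`.

The step drawn here, read from left to right, is a loss of carbon monoxide from a furan-2,3-dione to an alpha-oxoketene.

Left side first. The ring has five atoms: C9, C6, C5, C4 and O7. C9 carries the benzene ring, which has a cyclopropyl group meta to C9, and C9 is double-bonded to C6. C6 bears a hydrogen and is joined to C5. C5 holds O3 as a carbonyl oxygen. C4 holds O10 as a second carbonyl oxygen, and it stands between C5 and O7. O7 links C4 back to C9. C4 and C5 are directly bonded, which puts the two carbonyl groups side by side.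

Right side: two molecules. C4 and O10 leave as one small molecule, and the chain O3, C5, C6, C9, O7 stays on the benzene ring. Nothing is added and nothing is lost: the atoms of the reactant are shared out over the two molecules. Two bonds break, O7-C4 and C4-C5. C4 is the atom shared by both breaking bonds. In the drawing, O7-C9 rises to a double bond, C5-C6 rises to a double bond, C4-O10 rises to a triple bond, and C6-C9 drops to a single bond. C9 ends up as a ketone carbon holding O7, and C5 as the ketene carbon.

Now along the path. Unless something else is named, an energy here is an electronic energy at B3LYP-D3(BJ)/def2-SVP in the gas phase, and a barrier is counted from the minimum at the reactant end of the path. By bond order is meant the Wiberg bond order in the IAO basis, by charge the IAO charge. The two bonds to watch are O7-C4 and C4-C5: at 3% of the stretch of the path in which the bonds change the electronic energy at B3LYP-D3(BJ)/def2-SVP in the gas phase is 6.3 kcal/mol above the minimum at the reactant end of the path, with O7-C4 at 1.49 Å (bond order 0.86), C4-C5 at 1.63 Å (0.83).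

Where does the transition state lie? The transition state comes at 49% of the stretch of the path in which the bonds change.

How high is the climb to it? That climb comes out as a barrier in electronic energy above the minimum at the reactant end of the path at B3LYP-D3(BJ)/def2-SVP in the gas phase that comes to 28.6 kcal/mol. Right beside it stands a barrier in electronic energy above the minimum at the reactant end of the path at ωB97M-V/def2-TZVP//B3LYP-D3(BJ)/def2-SVP in the gas phase that comes to 28.4 kcal/mol.

How far have the bond changes come at the transition state? Judged by how far the bond changes have come at the transition state, 68% on average (under 40% early, over 60% late), the transition state is late; the per cent of the stretch says where it lies on the way, which is another measure.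

Do O7-C4 and C4-C5 change together or one after the other? Along the path C4-C5 lags behind O7-C4. Along the path the bonds change in one stage. Bond by bond: O7-C4 reaches half of its change at 27% of the stretch of the path in which the bonds change, and C4-C5 reaches half of its change at 43% of that stretch.

Then back to C4 and its two ring bonds, O7-C4 and C4-C5: at 50% of the stretch of the path in which the bonds change the electronic energy at B3LYP-D3(BJ)/def2-SVP in the gas phase is 28.7 kcal/mol above the minimum at the reactant end of the path, with O7-C4 at 2.08 Å (bond order 0.24), C4-C5 at 2.10 Å (0.34).

At 50% of that stretch the path is not yet at its end: the energy there lies 9.3 kcal/mol above the minimum at the product end of the path. The calculation gives a reaction energy of 19.4 kcal/mol in electronic energy between the minima at the two ends of the path at B3LYP-D3(BJ)/def2-SVP in the gas phase.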